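`[CH:5]#[N+:6][O-:9].O=C1CCC[CH:3]=[C:1]1F>>O=C1CCC[C@H:3]2[O:9][N:6]=[CH:5][C@@:1]12F`

`[CH:5]#[N+:6][O-:9].C[C:1]1=[CH:3]CCCC1=O>>C[C@:1]12C(=O)CCC[C@H:3]1[O:9][N:6]=[CH:5]2`

Read from left to right, both reactions drawn here are of one class: each is a 1,3-dipolar cycloaddition of a nitrile oxide to an alkene.

The same nitrile oxide, `[CH:5]#[N+:6][O-:9]`, reacts in both the fluoro member and the methyl member: a chain of three atoms, C5, N6 and O9, with a hydrogen on C5, a triple bond from C5 to N6, a positive charge on N6 and a negative charge on O9. Its partner in both has the same frame, a six-membered ring ketone with a ring double bond between C1 and C3. C1 is the ring carbon next to the ketone carbon, and C3 carries a hydrogen and is joined to a ring methylene. Two bonds form in the same step, C5-C1 and O9-C3. Nothing breaks outright: C1-C3 drops to a single bond, and C5-N6 goes from triple to double as drawn. One group differs, and it stands on C1, an atom that gains a bond: fluorine in the fluoro member, a methyl group in the methyl member. Each product has two rings: a new five-membered ring of C1, C3, O9, N6 and C5 shares the C1-C3 bond with the six-membered ring, which keeps its ketone. C1 ends up bonded to C3, C5, the ketone carbon and the changed group.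

The level and the medium stay the same throughout: B3LYP-D3(BJ)/def2-SVP, in the gas phase; both kinds of energy rest on the geometries computed at B3LYP-D3(BJ)/def2-SVP, and the harmonic frequencies are computed there too; the two barriers have the same kind of zero: the separated molecules; no lower barrier is named where the two lie within 1.0 kcal/mol; a free energy here means 298.15 K and an ideal gas at 1 atm for every molecule; at the saddle point the two molecules move as one: of two molecules' translation and rotation only one molecule's is left, and the free energy counts that loss where the electronic energy does not.

For the fluoro member the barrier in electronic energy is 10.7 kcal/mol, for the methyl member it is 9.5 kcal/mol; the gap is 1.2 kcal/mol, and the lower barrier is the methyl member's.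

In free energy the barrier is 23.2 kcal/mol for the fluoro member and 22.2 kcal/mol for the methyl member, a gap of 1.0 kcal/mol: too close to call.

Going from electronic energy to free energy, the barrier of the fluoro member moves by +12.5 kcal/mol, that of the methyl member by +12.7 kcal/mol; the gap, the methyl member's barrier less the fluoro member's, goes from -1.2 kcal/mol to -1.0 kcal/mol: a move of 0.2 kcal/mol.

Over 781 counted pairs, made of 884 reactions of this class, a single barrier moves by a median of 13.0 kcal/mol, the gap of a pair by a median of 0.4 kcal/mol, signs left aside; eight of ten gaps stay within 0.8 kcal/mol; the order that is called in electronic energy, in 445 pairs, stands in free energy in 367, is turned round in none and is too close to call in 78; the count takes in this pair too.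

For a further pair of this class, the gap in free energy is estimated as the gap in electronic energy, plus or minus 0.8 kcal/mol in eight cases of ten; a single barrier is another matter: its median move, 13.0 kcal/mol, is at least twice the gap's, 0.4 kcal/mol; how true the harmonic treatment is lies outside these numbers.

The gap of this pair moves by 0.2 kcal/mol, which lies within the 0.8 kcal/mol that covers eight cases of ten; and the order that is called in electronic energy cannot be called in free energy.

How often such an estimate holds was counted on some computed cases of the class; for further cases it may hold less often.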